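How high is the barrier for this step, and what does its transition state look like: `COC[C:2](=[O:6])[CH2:8][C:7](=[O:3])[O-:4]>>COC[C:2]([O-:6])=[CH2:8].[C:7](=[O:3])=[O:4]`?

That is a good pair of questions, and the fairest way in is through someone who saw only the structures. The forecaster pictured the electron pair of C7-C8 staying on C8 and passing on through the ketone into O6.

The step drawn here, read from left to right, is a loss of carbon dioxide from a beta-keto carboxylate.

Let us read the drawing slowly. C7 carries O3 and O4, and the formal negative charge sits on O4. C8 is the methylene carbon between C7 and the ketone carbon C2, O6 is the ketone oxygen, and a methoxymethyl group stands on C2. On the right-hand side, C7-C8 is gone, C8-C2 rises to a double bond, C2-O6 drops to a single bond, and O4-C7 rises to a double bond. The formal charge now stands on O6.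

Now for the height of the barrier. The forecaster reasoned that the enolate oxygen would be a poorer home for the charge than the carboxylate. It reasoned that the anion had no acidic proton to hand to O6, so that no cyclic relay would be open. It concluded that the anion would have to fragment directly and that this would keep the barrier up. The methoxymethyl group was thought to help the developing enolate, and it should lower the barrier slightly.

Then comes the geometry. The forecaster reasoned that C7-C8 would have to stretch until the departing carbon dioxide unit was nearly linear and C8 nearly planar. It concluded that the transition state would lie beyond the midpoint of the bond breaking and would be late.

Now let us turn to the calculation, one question at a time. Unless something else is named, barriers are counted from the reactant at its lowest located minimum and given in free energy (low modes after Grimme, 1 M), in a conductor-like polarizable continuum model of water, at ωB97M-V/def2-TZVP//B3LYP-D3(BJ)/ma-def2-SVP (with p functions on hydrogen); the geometries were optimised in that medium too.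

The path has a single stage, and its transition state carries a single imaginary frequency of 255i cm-1. The climb to that point comes out as a 20.7 kcal/mol barrier at ωB97M-V/def2-TZVP//B3LYP-D3(BJ)/ma-def2-SVP (with p functions on hydrogen) in a conductor-like polarizable continuum model of water, in free energy (low modes after Grimme, 1 M), above the reactant at its lowest located minimum. The blind forecast of 24.0 kcal/mol for the barrier in free energy (low modes after Grimme, 1 M) above the reactant at its lowest located minimum at ωB97M-V/def2-TZVP//B3LYP-D3(BJ)/ma-def2-SVP (with p functions on hydrogen) in a conductor-like polarizable continuum model of water came out 3.3 kcal/mol too high. The balance of the whole step is a 12.7 kcal/mol reaction energy at ωB97M-V/def2-TZVP//B3LYP-D3(BJ)/ma-def2-SVP (with p functions on hydrogen) in a conductor-like polarizable continuum model of water, in free energy (low modes after Grimme, 1 M), between the separate, relaxed molecules of the two sides.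

Next, look at the breaking bond itself. The path runs from a C7-C8 distance of 1.56 Å at the reactant end of the path to a C7-C8 distance of 2.54 Å at the transition state. The forecast of 2.15 Å for C7-C8 came out 0.39 Å too short.

Now we turn to the bonds of the step as a whole. By bond order is meant the Wiberg bond order in the IAO basis, by charge the IAO charge, at B3LYP-D3(BJ)/ma-def2-SVP (with p functions on hydrogen). The saddle point has a bond order of 0.14 for C7-C8 at the transition state, beside a bond order of 1.51 for C8-C2 and a bond order of 1.39 for C2-O6. The two bonds from C7 to oxygen show a bond order of 1.85 for O4-C7 and a bond order of 1.85 for C7-O3.

The charges on the two carbons are worth a glance as well. The methylene carbon appears as C8 with a charge of -0.37 e at the reactant end of the path, then C8 with a charge of -0.55 e at the transition state. For the other carbon, the same two points give C7 with a charge of 0.53 e at the reactant end of the path, then C7 with a charge of 0.67 e at the transition state.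

How far along is the step at its saddle point? C7-C8 has made 86% of its change in bond order. The blind forecast that the transition state would be late holds: this is a late transition state.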